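In `N#Cc1cccc([N:9]=[N+:4]=[N-:8])c1.CN(C)[CH:2]=[CH2:1]>>CN(C)[C@@H:2]1[N:9](c2cccc(C#N)c2)[N:4]=[N:8][CH2:1]1` two bonds have to be made, N9-C2 and N8-C1. Nothing is drawn as broken outright; C2-C1 drops to a single bond, and N9-N4 drops to a single bond. The step drawn here, read from left to right, is a 1,3-dipolar cycloaddition of an azide to an alkene. In the drawn reactants, N9 is the azide end that carries the aromatic ring with its cyano group, and N8 is the terminal azide nitrogen. C2 is the alkene carbon that bears the dimethylamino group, and C1 is its methylene end. The product closes a ring of five members, running from N9 through N4, N8 and C1 to C2, with a double bond between N4 and N8.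

The saddle point and the minima on both sides were optimised at B3LYP-D3(BJ)/def2-SVP in gas phase. At the saddle point the reacting atoms form a ring of five atoms. Every other level named below is a single point on those optimised structures. Two questions are open for this one saddle point. How high does it stand above the separated molecules at each level? And how far does each of those numbers lie from the number at the level of the optimisation?

Unless something else is named, barriers are counted from the separated molecules and given in electronic energy, in the gas phase, at B3LYP-D3(BJ)/def2-SVP. For the optimised structures themselves, the calculation has a barrier of 4.5 kcal/mol in electronic energy above the separated molecules at B3LYP-D3(BJ)/def2-SVP in the gas phase. Leaving out the dispersion term yields a barrier of 11.5 kcal/mol in electronic energy above the separated molecules at B3LYP/def2-SVP//B3LYP-D3(BJ)/def2-SVP in the gas phase. With the dispersion term kept and the basis set changed, a single point on the same geometries yields a barrier of 7.5 kcal/mol in electronic energy above the separated molecules at B3LYP-D3(BJ)/def2-TZVP//B3LYP-D3(BJ)/def2-SVP in the gas phase. A second functional, taken with two basis sets in turn, comes next. Its opening entry is a barrier of 9.9 kcal/mol in electronic energy above the separated molecules at M06-2X/6-311+G(d,p)//B3LYP-D3(BJ)/def2-SVP in the gas phase. Its other entry is a barrier of 13.4 kcal/mol in electronic energy above the separated molecules at M06-2X/def2-TZVP//B3LYP-D3(BJ)/def2-SVP in the gas phase. A third functional closes the series with a barrier of 7.1 kcal/mol in electronic energy above the separated molecules at PBE0-D3(BJ)/def2-TZVP//B3LYP-D3(BJ)/def2-SVP in the gas phase.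

What energy lies between the two sides of the drawn equation? The optimised minima themselves give a reaction energy that comes to -26.6 kcal/mol in electronic energy between the separate, relaxed molecules of the two sides at B3LYP-D3(BJ)/def2-SVP in the gas phase. Leaving out the dispersion term yields a reaction energy that comes to -18.0 kcal/mol in electronic energy between the separate, relaxed molecules of the two sides at B3LYP/def2-SVP//B3LYP-D3(BJ)/def2-SVP in the gas phase. Keeping that term and changing the basis set yields a reaction energy that comes to -19.8 kcal/mol in electronic energy between the separate, relaxed molecules of the two sides at B3LYP-D3(BJ)/def2-TZVP//B3LYP-D3(BJ)/def2-SVP in the gas phase. The second functional has a reaction energy that comes to -30.5 kcal/mol in electronic energy between the separate, relaxed molecules of the two sides at M06-2X/6-311+G(d,p)//B3LYP-D3(BJ)/def2-SVP in the gas phase. With its other basis set it has a reaction energy that comes to -26.4 kcal/mol in electronic energy between the separate, relaxed molecules of the two sides at M06-2X/def2-TZVP//B3LYP-D3(BJ)/def2-SVP in the gas phase. The third functional has a reaction energy that comes to -29.1 kcal/mol in electronic energy between the separate, relaxed molecules of the two sides at PBE0-D3(BJ)/def2-TZVP//B3LYP-D3(BJ)/def2-SVP in the gas phase.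

How wide is each step from the barrier of the optimisation's own level? The dispersion term comes up for inspection here: at B3LYP-D3(BJ)/def2-SVP, in electronic energy, the D3(BJ) dispersion term lowers the barrier, counted from the separated molecules, by 7.0 kcal/mol. For the changed basis set, with B3LYP-D3(BJ)/def2-SVP as the reference, B3LYP-D3(BJ)/def2-TZVP//B3LYP-D3(BJ)/def2-SVP gives a barrier, counted from the separated molecules, that is 3.0 kcal/mol higher, in electronic energy in the gas phase. For the second functional and its opening basis set, with B3LYP-D3(BJ)/def2-SVP as the reference, M06-2X/6-311+G(d,p)//B3LYP-D3(BJ)/def2-SVP gives a barrier, counted from the separated molecules, that is 5.4 kcal/mol higher, in electronic energy in the gas phase. For its other basis set, with B3LYP-D3(BJ)/def2-SVP as the reference, M06-2X/def2-TZVP//B3LYP-D3(BJ)/def2-SVP gives a barrier, counted from the separated molecules, that is 8.9 kcal/mol higher, in electronic energy in the gas phase. For the third functional, with B3LYP-D3(BJ)/def2-SVP as the reference, PBE0-D3(BJ)/def2-TZVP//B3LYP-D3(BJ)/def2-SVP gives a barrier, counted from the separated molecules, that is 2.6 kcal/mol higher, in electronic energy in the gas phase.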